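`C/[CH:4]=[S+:6]/[O-:9].[CH2:5]=[CH2:8]`

Notes to self, reading the groups off the drawing: a methyl group and one hydrogen sit on C4, the sulfine carbon, and C4 is double-bonded to S6, which also holds O9. The partner is ethene, with only hydrogens on C5 and C8. The reaction as drawn: `C/[CH:4]=[S+:6]/[O-:9].[CH2:5]=[CH2:8]>>C[C@@H:4]1[S:6][O:9][CH2:8][CH2:5]1`. The step drawn here, read from left to right, is a 1,3-dipolar cycloaddition of a sulfine (a thiocarbonyl oxide) to an alkene. This sulfine has two forms, and this step starts from the one with the larger group on carbon across from the oxygen; its barrier and reaction energy count from that form alone. Two bonds form: C4-C5 joins the sulfine carbon to one methylene end of ethene, and O9-C8 joins the oxygen to the other. C4-S6 drops to a single bond, and C5-C8 drops to a single bond. In the sulfine, S6 bears the formal plus charge and O9 the formal minus charge. The product `C[C@H:4]1[CH2:5][CH2:8][O:9][S:6]1` has a new five-membered ring and no formal charges: C4 now bears methyl, hydrogen, S6 and C5 as a drawn stereocentre, S6 bears two single bonds, and O9 links S6 to C8. B3LYP-D3(BJ)/def2-SVP for energies, geometries and harmonic frequencies alike, ideal gases at 298.15 K and 1 atm each; in this class two molecules meet at the saddle point, and barriers count from the separated molecules. A free energy of activation holds more than the electronic barrier: the changes in zero-point energy and thermal enthalpy, and the entropy change times minus the temperature. For this step the calculation gives 10.0 kcal/mol in electronic energy and 23.0 kcal/mol in free energy: its correction is +13.0 kcal/mol. +12.0 kcal/mol is the entropy term by itself: where two molecules moved and turned freely, one unit does so at the saddle point, and the rest has become vibration. Four in five of 491 counted steps of the class show a correction from +14.0 kcal/mol to +15.8 kcal/mol, median +14.9 kcal/mol; this step's correction lies under that range. To estimate a further step of this class, add 14.9 kcal/mol to its electronic barrier and expect to be within 0.9 kcal/mol, as for at least four in five counted steps. Applied here the rule yields 24.9 kcal/mol, the calculation 23.0 kcal/mol; that leaves 1.9 kcal/mol, which is outside the margin. The def2-SVP basis is too small for the bonds of oxidised sulfur. This step's electronic barrier is better taken from ωB97M-V/def2-TZVP, which on the same geometries gives 20.3 kcal/mol.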